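What the forecaster could see: the structures, the bonds that change, the level, the medium and what was being asked. What it could not see: any number from the calculation. So these notes start where it started, with the drawing.

The step as drawn: `[CH:2]#[N+:5][CH2-:7].CCO[C:4]#[CH:8]>>CCO[C:4]1=[CH:8][CH:2]=[N:5][CH2:7]1`

As drawn, from left to right, this step is a 1,3-dipolar cycloaddition of a nitrile ylide to an alkyne.

Partner A is `[CH:2]#[N+:5][CH2-:7]`, which bears C2, N5 and C7, and partner B is `[CH:8]#[C:4]OCC`, which bears C4 and C8.

Reading off the drawing: in partner A, C2 carries one hydrogen and a triple bond to N5, N5 carries the formal positive charge, and C7 is a methylene end with the formal negative charge. In partner B, C4 bears the ethoxy group, C8 bears the terminal hydrogen, and a triple bond joins them. Two bonds form: C2-C8 and C7-C4. The drawn product is a five-membered ring holding one nitrogen and an ethoxy group. In it C2 and N5 share a double bond, C4 and C8 share a double bond, and C7 is a methylene between N5 and C4.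

Now the forecast. The forecaster reasoned that the oxygen of the ethoxy group would push electron density onto C8. It concluded that C8 would be the nucleophilic end of the alkyne and that C4 would be the electrophilic end. The forecaster expected the carbanion-like C7 to pair with C4 and the electrophilic C2 to pair with C8. It reasoned that the dipole would offer a low-lying acceptor orbital concentrated on C2. The forecaster therefore expected C2-C8 to lead and to be the shorter forming bond at the transition state, with C7-C4 the longer. The forecaster reasoned that two new sigma bonds built from a high-energy dipole should make the step strongly exergonic. It concluded that the transition state should be early, with both forming bonds still long. The forecaster judged the dipole very reactive and expected a low intrinsic barrier. Counting from the complex should remove most of the cost of bringing the partners together, and that too should keep the free-energy barrier low.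

Now the calculation, starting with the geometry. The saddle point has a single imaginary frequency of 419i cm-1. How far apart are the reacting carbons there? At the CH end of each partner, the optimised structure has C2-C8 measuring 2.56 Å at the transition state. The forecast of 2.30 Å for C2-C8 was 0.26 Å too short. The other new bond comes out as C7-C4 measuring 2.35 Å. The forecast of 2.55 Å for C7-C4 was 0.20 Å too long. For scale, the product has C2-C8 measuring 1.47 Å at the product end of the path and C7-C4 measuring 1.51 Å. In the motion across the saddle point, of the stretching of the two forming bonds in the imaginary mode, C2-C8 makes up 37%; in the same mode, of the stretching of the two forming bonds in the imaginary mode, C7-C4 makes up 63%.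

How far have the new bonds come? Bond orders are Wiberg bond orders in the IAO basis and charges are IAO charges, at B3LYP-D3(BJ)/def2-SVP. The bond order of C2-C8 at the transition state, 0.20, and that of C7-C4, 0.21, are about the same. In terms of progress, C2-C8 stands at 17% of its change in bond order at the transition state, and C7-C4 stands at 21% of its change in bond order. The two forming bonds have made 19% of their change in bond order on average. The blind forecast that the transition state would be early holds: the saddle point is early. C7-C4 and C2-C8 are about equally far along at the transition state, and along the path the bonds change in one stage. Two bonds already present also carry numbers at this point: the saddle point has a C8-C4 bond order of 2.54 at the transition state and an N5-C7 bond order of 1.47.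

What do the orbitals and the charges look like? The calculation has the HOMO of partner A at -5.8 eV at B3LYP-D3(BJ)/def2-SVP and the LUMO of partner A at -0.5 eV at B3LYP-D3(BJ)/def2-SVP. Partner B comes with the HOMO of partner B at -6.5 eV at B3LYP-D3(BJ)/def2-SVP and the LUMO of partner B at 1.3 eV at B3LYP-D3(BJ)/def2-SVP. The gap from the HOMO of partner B to the LUMO of partner A at B3LYP-D3(BJ)/def2-SVP, 6.1 eV, is smaller than the gap from the HOMO of partner A to the LUMO of partner B at B3LYP-D3(BJ)/def2-SVP, 7.1 eV. On charge, partner A has given up 0.10 e of charge at the transition state, and partner B has taken up 0.10 e of charge at the transition state.

Energies come in now. Here the level is PBE0-D3(BJ)/def2-TZVP//B3LYP-D3(BJ)/def2-SVP in the gas phase, energies are told in free energy (harmonic, 1 atm) and a barrier is measured from the complex of the two partners, save where something else is named. Between the two ends of the path stands a reaction energy that comes to -93.9 kcal/mol in free energy (harmonic, 1 atm) between the minima at the two ends of the path at PBE0-D3(BJ)/def2-TZVP//B3LYP-D3(BJ)/def2-SVP in the gas phase. How high is the saddle point? On the geometries optimised at B3LYP-D3(BJ)/def2-SVP, the saddle point's and those of the minima on both sides, the barrier in free energy (harmonic, 1 atm) above the complex of the two partners in the gas phase comes to 15.7 kcal/mol at B3LYP-D3(BJ)/def2-SVP, 17.3 kcal/mol at M06-2X/def2-TZVP, 14.8 kcal/mol at PBE0-D3(BJ)/def2-SVP, 17.8 kcal/mol at ωB97X-D/6-311+G(d,p) and 15.2 kcal/mol at PBE0-D3(BJ)/def2-TZVP. The blind forecast of 12.0 kcal/mol for the barrier in free energy (harmonic, 1 atm) above the complex of the two partners at PBE0-D3(BJ)/def2-TZVP//B3LYP-D3(BJ)/def2-SVP in the gas phase was 3.2 kcal/mol too low.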